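You begin with the drawing, and with what sits on the atoms that react: `COC(=O)[C:6](S(C)(=O)=O)=[N+:1]=[N-:4].FC(F)(F)C[C:2]#[CH:7]>>COC(=O)[C@@:6]1(S(C)(=O)=O)[N:1]=[N:4][C:2](CC(F)(F)F)=[CH:7]1`. The step drawn here, read from left to right, is a 1,3-dipolar cycloaddition of a diazo compound to an alkyne.

What sits on C6? Two groups: a methyl ester, joined through its carbonyl carbon, and a methylsulfonyl group, joined through sulfur. C6 carries no hydrogen. It is doubly bonded to N1, and N1 is doubly bonded to N4, with a formal positive charge on N1 and a formal negative charge on N4. And the other molecule? It is a terminal alkyne: C7 bears a hydrogen, and C2 bears a methylene group, which in turn carries a trifluoromethyl group.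

Which end of the diazo group meets which end of the alkyne? The carbon end, C6, meets the hydrogen-bearing C7, and the terminal nitrogen, N4, meets C2, the alkyne carbon with the substituent. C6-C7 forms and N4-C2 forms, and these are the two new bonds of the step. N1 gains no new partner.

What becomes of the multiple bonds? C6-N1 drops to a single bond. C7-C2, a triple bond in the alkyne, is a double bond in the product. The two formal charges of the diazo group are gone from the product.

What do you get? A five-membered ring of C6, N1, N4, C2 and C7. C6 now has four single bonds and is a stereocentre as drawn.

Nothing was optimised in a solvent model: the gas-phase geometries are kept, and the energy in such a model is computed on them as they are; the level is B3LYP-D3(BJ)/def2-SVP throughout, and the kind of energy is electronic; each barrier stands above the separated molecules. For this step the calculation gives a barrier of 17.2 kcal/mol in a conductor-like polarizable continuum model of acetonitrile and of 15.7 kcal/mol in the SMD (solvation model based on density) continuum model of acetonitrile; that makes a shift of -1.5 kcal/mol. Taking the 520 counted steps of the class together, a median shift of -0.8 kcal/mol is found, and a span of -1.3 kcal/mol to -0.2 kcal/mol for eight of ten; this step belongs to those counted and lies below that span. For a further step that belongs to this class, the barrier in the conductor-like model of acetonitrile less 0.8 kcal/mol serves as the estimate of the one in the SMD model of acetonitrile; the margin that goes with the estimate is 0.6 kcal/mol (so far does the span reach from its median); the margin is as wide as the shift scatters in the class and says nothing of a model's accuracy; at 0.6 kcal/mol the margin is over half of the median's 0.8 kcal/mol: the rule says which way the barrier shifts rather than how far. For the step at hand, 17.2 kcal/mol less 0.8 kcal/mol gives 16.4 kcal/mol; in the SMD model of acetonitrile the calculation finds 15.7 kcal/mol, so that 0.7 kcal/mol lies between the two, outside the margin; without the 0.8 kcal/mol of the rule the gap is 1.5 kcal/mol.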